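`C[C-:8]([N+:9](c1cccnc1)=[CH2:4])[CH:3]=[C:5](C)[CH3:10]>>C/[C:8]([N:9](c1cccnc1)[CH3:4])=[CH:3]/[C:5](C)=[CH2:10]`

`COC[N+:9](=[CH2:4])[C-:8](C)[CH:3]=[C:5](C)[CH3:10]>>COC[N:9]([CH3:4])/[C:8](C)=[CH:3]\[C:5](C)=[CH2:10]`

Taken from left to right as drawn, each of the two reactions is a [1,6] shift of hydrogen from a methyl group, cis to the dipole on the far carbon of the vinyl group, to the methylene end of a vinyl azomethine ylide, giving an N-methyl-1-aminodiene.

The 3-pyridyl member and the methoxymethyl member share one chain on the left-hand side: the methylene carbon C4 is double-bonded to N9, which bears a formal positive charge; N9 is bonded to C8, which bears a formal negative charge and a methyl group; C8 is bonded to C3, and C3 is double-bonded to C5, which carries a methyl group and the methyl carbon C10 with its hydrogen H10. Each right-hand side is neutral, with C4 a methyl carbon on N9 and a diene running through C8, C3, C5 and C10. H10-C4 forms and H10-C10 breaks. C3-C8 rises to a double bond, C10-C5 rises to a double bond, C5-C3 drops to a single bond and N9-C4 drops to a single bond. The one changed group stands on N9, on both sides of each reaction. In the 3-pyridyl member it is a pyridine ring, bonded to N9 through a ring carbon with one further ring carbon between it and the ring nitrogen; in the methoxymethyl member it is a methylene carbon bearing a methoxy group. N9 is one end of N9-C4, so the group stands on an atom whose bond changes; C3, C5 and C10 lie further off.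

A reaction energy is, for both members, the difference between the reactant and the product, each at its lowest located minimum, left-hand side subtracted from right-hand side; neither kind of energy has structures of its own: structures and harmonic frequencies are those of B3LYP-D3(BJ)/def2-SVP; reaction energies are ranked with their signs, the more negative being the lower, and not ranked at 1.0 kcal/mol or less apart; the reaction energies compared come from the single level B3LYP-D3(BJ)/def2-SVP, for the gas phase; in the free energies the temperature is 298.15 K and each molecule is an ideal gas at 1 atm.

In electronic energy the 3-pyridyl member shows a reaction energy of -27.1 kcal/mol, the methoxymethyl member one of -22.9 kcal/mol: the 3-pyridyl member is lower in reaction energy by 4.2 kcal/mol.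

In free energy the reaction energy of the 3-pyridyl member is -27.0 kcal/mol and that of the methoxymethyl member -22.2 kcal/mol; the two differ by 4.8 kcal/mol, with the 3-pyridyl member the lower.

The methoxymethyl member's reaction energy less the 3-pyridyl member's equals the energy of an exchange on paper, in which the methoxymethyl member's reaction runs forwards and the 3-pyridyl member's backwards.

From electronic energy to free energy, +0.1 kcal/mol is the shift of the 3-pyridyl member's reaction energy and +0.7 kcal/mol that of the methoxymethyl member's; the difference between the two changes by 0.6 kcal/mol, from +4.2 kcal/mol to +4.8 kcal/mol.

For this class the count runs over 58 pairs, which draw on 63 reactions: a reaction energy shifts by 1.4 kcal/mol in the median, a difference by 0.4 kcal/mol (sizes only); eight in ten differences change by 1.4 kcal/mol at most; for the 51 pairs that can be ranked in electronic energy, the ranking in free energy is the same in 48, reversed in none and too close to call in 3; this pair is one of the pairs counted for the class.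

On a further pair from this class, the difference in electronic energy serves as the estimate in free energy, to within 1.4 kcal/mol eight times out of ten; the ranking is kept in 48 of 51 ranked pairs; one reaction energy alone shifts by 1.4 kcal/mol in the median, at least double the 0.4 kcal/mol of a difference; the counts compare one setting with the other and give no verdict on the harmonic treatment.

This pair's own difference changes by 0.6 kcal/mol between the two settings, within the rule's 1.4 kcal/mol; the ranking is the same both times: the 3-pyridyl member lies lower in electronic energy and in free energy.

How often such an estimate holds was counted on some computed cases of the class; for further cases it may hold less often.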